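What can be read off the drawing before any number is asked for? The starting structure `C=[C:3]([C:1](C)=O)/[C:7](O)=[CH:2]\O` has a terminal methylene group on C3. C3 also carries the acetyl group through the carbonyl carbon C1, and it is joined to C7. C7 bears a hydroxyl group and is double bonded to C2, which bears a hydroxyl group of its own.

Which bonds does each path touch? On path 1 the acetyl group moves: C1-C2 forms and C1-C3 breaks, C7-C3 rises to a double bond and C7-C2 drops to a single bond, giving the allene `C=C=C(O)C(O)C(C)=O`. On path 2, written with its own labels as `C=C([C:1](C)=[O:5])/[C:7](O)=[CH:2]\[OH:4]>>C=C1[C:1](C)([OH:5])[C:7]1(O)[CH:2]=[O:4]`, C7-C1 forms and closes a ring of three carbon atoms. The hydrogen H4 changes oxygen: O5-H4 forms and O4-H4 breaks.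

What would one say from the structures alone? The forecaster reasoned that a migrating carbonyl carbon could slide across in a bridged arrangement. It thought that the hydroxyl group on C7 should push electron density toward C2. For path 2 the forecaster judged that the proton relay should be comfortable, but that closing a small ring with an exocyclic methylene should make the product unfavourable. The forecaster expected that path 1 would have the lower barrier by a clear margin.

Before any energy can be weighed its convention has to be known: what follows is electronic energy at ωB97M-V/def2-TZVP on geometries from B3LYP-D3(BJ)/def2-SVP in the gas phase wherever nothing else is named, with each barrier counted from the minimum at the reactant end of the path. On which barrier lies below the other: the blind forecast that path 1 would have the lower barrier does not hold: the barrier in electronic energy above the minimum at the reactant end of the path at ωB97M-V/def2-TZVP//B3LYP-D3(BJ)/def2-SVP in the gas phase on path 1, 66.0 kcal/mol, is higher than that on path 2, 30.3 kcal/mol. As to the size of the separation, the blind forecast of 9.0 kcal/mol for the gap by which path 1 would lie below the other, both barriers taken in electronic energy above the minimum at the reactant end of the path at ωB97M-V/def2-TZVP//B3LYP-D3(BJ)/def2-SVP in the gas phase, came out 44.7 kcal/mol too large.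

How do the saddle points look? On path 1 the reacting atoms form a ring of four atoms, and the optimised structure shows lengths of 1.76 Å for C1-C2 and 1.75 Å for C1-C3 at the transition state of path 1. To speak of progress one needs a scheme: the bond orders are of Wiberg's kind, in the IAO basis and the charges are IAO charges, at B3LYP-D3(BJ)/def2-SVP. By that count C1-C2 is further along than C1-C3 at the transition state of path 1, and the transition state of path 1 is central. On path 2 the reacting atoms form a ring of six atoms, and the saddle point has lengths of 1.90 Å for C7-C1 and 1.01 Å for O5-H4 and 1.63 Å for O4-H4 at the transition state of path 2. Where is the hydrogen relative to the carbon-carbon closure? O5-H4 is further along than C7-C1 at the transition state of path 2, and O4-H4 and O5-H4 are about equally far along at the transition state of path 2. As for its place on the path, the transition state of path 2 is late.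

What do the product ends say? In the calculation, the reaction energy in electronic energy between the minima at the two ends of the path at ωB97M-V/def2-TZVP//B3LYP-D3(BJ)/def2-SVP in the gas phase on path 1, 15.2 kcal/mol, is lower than that on path 2, 24.9 kcal/mol.

Do the barriers look different at the level of the geometries? There path 1 has a barrier on path 1 of 68.5 kcal/mol in electronic energy above the minimum at the reactant end of the path at B3LYP-D3(BJ)/def2-SVP in the gas phase. Path 2 has a barrier on path 2 of 32.0 kcal/mol in electronic energy above the minimum at the reactant end of the path at B3LYP-D3(BJ)/def2-SVP in the gas phase.

What remains is the separation of the two barriers itself: the barrier in electronic energy above the minimum at the reactant end of the path at ωB97M-V/def2-TZVP//B3LYP-D3(BJ)/def2-SVP in the gas phase of path 2 lies 35.7 kcal/mol below that of path 1. The computed verdict is that path 2 is favoured over path 1, of the paths computed.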